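A: Two bonds are at stake in `C[C@H:4](c1ccc(C#N)cc1)/[CH:3]=[CH:6]\[CH:8]=[CH2:2]>>C/[C:4](c1ccc(C#N)cc1)=[CH:3]\[CH:6]=[CH:8]/[CH3:2]`: H4-C2 has to form and H4-C4 has to break. H4 sits on C4, the carbon that carries the methyl group and the ring with the cyano group, and its destination is C2, the methylene end of the chain.

B: How far apart are those two carbons?

A: The chain runs C4, C3, C6, C8, C2, so five carbons span the path of H4.

B: And the bonds along that chain?

A: In the drawn structures C4-C3 rises to a double bond and C6-C8 rises to a double bond. C3-C6 drops to a single bond and C8-C2 drops to a single bond. C4 has four different groups on it in the reactant and three neighbours in the product, and C2 ends up as a methyl group. The step drawn here, read from left to right, is a [1,5]-sigmatropic hydrogen shift.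

B: Where do the structures come from?

A: The saddle point and the minima on both sides were optimised at B3LYP-D3(BJ)/def2-SVP; every other level is a single point on those geometries.

B: Then the questions are open ones. How high is this saddle point, how far does that number differ from level to level, and what becomes of the reaction energy?

A: For a start, the level is B3LYP-D3(BJ)/def2-SVP in the gas phase, the energies are given in electronic energy and a barrier is counted from the reactant at its lowest located minimum, unless something else is named. The calculation gives a barrier of 32.4 kcal/mol above the reactant at its lowest located minimum, in electronic energy at B3LYP-D3(BJ)/def2-SVP in the gas phase.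

B: What does B3LYP-D3(BJ)/def2-TZVP give?

A: That single point returns a barrier of 34.0 kcal/mol above the reactant at its lowest located minimum, in electronic energy at B3LYP-D3(BJ)/def2-TZVP//B3LYP-D3(BJ)/def2-SVP in the gas phase.

B: And PBE0-D3(BJ)/def2-SVP?

A: There the step shows a barrier of 30.4 kcal/mol above the reactant at its lowest located minimum, in electronic energy at PBE0-D3(BJ)/def2-SVP//B3LYP-D3(BJ)/def2-SVP in the gas phase.

B: With PBE0-D3(BJ)/def2-TZVP?

A: That calculation yields a barrier of 31.4 kcal/mol above the reactant at its lowest located minimum, in electronic energy at PBE0-D3(BJ)/def2-TZVP//B3LYP-D3(BJ)/def2-SVP in the gas phase.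

B: Two levels remain, M06-2X/6-311+G(d,p) and ωB97X-D/def2-TZVP.

A: The first of them comes to a barrier of 35.9 kcal/mol above the reactant at its lowest located minimum, in electronic energy at M06-2X/6-311+G(d,p)//B3LYP-D3(BJ)/def2-SVP in the gas phase. The second comes to a barrier of 36.5 kcal/mol above the reactant at its lowest located minimum, in electronic energy at ωB97X-D/def2-TZVP//B3LYP-D3(BJ)/def2-SVP in the gas phase.

B: Now the product against the reactant. What does each level say for the whole step?

A: The step starts from a reaction energy of -7.7 kcal/mol between the reactant and the product, each at its lowest located minimum, in electronic energy at B3LYP-D3(BJ)/def2-SVP in the gas phase. Next in line stands a reaction energy of -7.1 kcal/mol between the reactant and the product, each at its lowest located minimum, in electronic energy at B3LYP-D3(BJ)/def2-TZVP//B3LYP-D3(BJ)/def2-SVP in the gas phase. Then come a reaction energy of -8.0 kcal/mol between the reactant and the product, each at its lowest located minimum, in electronic energy at PBE0-D3(BJ)/def2-SVP//B3LYP-D3(BJ)/def2-SVP in the gas phase and a reaction energy of -7.5 kcal/mol between the reactant and the product, each at its lowest located minimum, in electronic energy at PBE0-D3(BJ)/def2-TZVP//B3LYP-D3(BJ)/def2-SVP in the gas phase. The two remaining single points return a reaction energy of -5.1 kcal/mol between the reactant and the product, each at its lowest located minimum, in electronic energy at M06-2X/6-311+G(d,p)//B3LYP-D3(BJ)/def2-SVP in the gas phase and a reaction energy of -5.4 kcal/mol between the reactant and the product, each at its lowest located minimum, in electronic energy at ωB97X-D/def2-TZVP//B3LYP-D3(BJ)/def2-SVP in the gas phase.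

B: Back to the saddle point, then. How far does each barrier stand from the one at the level of the geometry, taken in the same order?

A: Begin with the change of basis set alone: from B3LYP-D3(BJ)/def2-SVP to B3LYP-D3(BJ)/def2-TZVP//B3LYP-D3(BJ)/def2-SVP the barrier, counted from the reactant at its lowest located minimum, rises by 1.6 kcal/mol; both barriers are in electronic energy in the gas phase.

B: And with the basis set of the geometry kept, under the next name?

A: From B3LYP-D3(BJ)/def2-SVP to PBE0-D3(BJ)/def2-SVP//B3LYP-D3(BJ)/def2-SVP the barrier, counted from the reactant at its lowest located minimum, falls by 2.0 kcal/mol; both barriers are in electronic energy in the gas phase.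

B: What about the two remaining levels?

A: From B3LYP-D3(BJ)/def2-SVP to M06-2X/6-311+G(d,p)//B3LYP-D3(BJ)/def2-SVP the barrier, counted from the reactant at its lowest located minimum, rises by 3.5 kcal/mol; both barriers are in electronic energy in the gas phase. For the last of them, from B3LYP-D3(BJ)/def2-SVP to ωB97X-D/def2-TZVP//B3LYP-D3(BJ)/def2-SVP the barrier, counted from the reactant at its lowest located minimum, rises by 4.1 kcal/mol; both barriers are in electronic energy in the gas phase.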